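`C[C:6](=O)[C@:1]1(C)[CH:3]=[CH:7][C:5](c2ccco2)=[CH:8]1`

Start with what sits where. C1 is the saturated carbon of the five-membered ring, and it carries a methyl group and an acetyl group, whose carbonyl carbon is C6. C3 is the ring carbon on one side of C1, with one hydrogen, double-bonded to C7. C8 is the ring carbon on the other side of C1, also with one hydrogen, double-bonded to C5. C5 carries the furyl ring.

Drawn out, the step is `C[C:6](=O)[C@:1]1(C)[CH:3]=[CH:7][C:5](c2ccco2)=[CH:8]1>>C[C:6](=O)[C@H:3]1[C:1](C)=[CH:8][C:5](c2ccco2)=[CH:7]1`. C6-C3 forms and C6-C1 breaks, so the acetyl group moves from C1 to C3 and the methyl group stays on C1. C1-C8 rises to a double bond and C7-C5 rises to a double bond, while C3-C7 drops to a single bond and C5-C8 drops to a single bond. As drawn, from left to right, this step is a [1,5]-sigmatropic shift of an acyl group around a cyclopentadiene ring.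

From the structures alone, one would expect C6 to stay in bonding contact with the ring throughout. The forecaster pictured a bridged transition state with C6 bonded to C1 and C3 at once. It concluded that the two bond changes should be essentially simultaneous, with neither clearly ahead of the other. It expected one smooth stage through a single transition state, and it expected that transition state to be central between the two ends. For the height, the forecaster reasoned that an acyl group should migrate well because the carbonyl could accept electron density from the ring at the bridge. That should lower the cost compared with an alkyl group, it argued. The furyl group on C5 was thought to change the barrier only marginally, since it would stay off the reacting atoms.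

Now follow the atoms. What follows is electronic energy at B3LYP-D3(BJ)/def2-SVP in the gas phase wherever nothing else is named, with each barrier counted from the minimum at the reactant end of the path. By bond order is meant the Wiberg bond order in the IAO basis, by charge the IAO charge. Look at C6-C3 and C6-C1: at 27% of the stretch of the path in which the bonds change the electronic energy at B3LYP-D3(BJ)/def2-SVP in the gas phase is 10.5 kcal/mol above the minimum at the reactant end of the path, with C6-C3 at 2.15 Å (bond order 0.12), C6-C1 at 1.67 Å (0.77).

Where does the transition state lie? The transition state lies at 51% of the stretch of the path in which the bonds change. The blind forecast that the transition state would be central holds: the two forming and breaking bonds have made 49% of their change in bond order at the transition state, on average: by that measure (under 40% early, over 60% late) it is central; where it lies on the way, in per cent of the stretch, is another measure. And the shape of the path? The blind forecast that the path would run in one stage holds: the path runs in one stage.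

How do C6-C3 and C6-C1 compare in timing? C6-C3 reaches half of its change at 55% of the stretch of the path in which the bonds change, and C6-C1 reaches half of its change at 48% of that stretch. The blind forecast that the two bonds would change together along the path has the numbers leaning against it: they put the breaking of C6-C1 ahead, though not by enough on every measure for a firm call.

How high is the transition state? The calculation gives a barrier in electronic energy above the minimum at the reactant end of the path at ωB97M-V/def2-TZVP//B3LYP-D3(BJ)/def2-SVP in the gas phase that comes to 22.3 kcal/mol. Beside it stands a barrier in electronic energy above the minimum at the reactant end of the path at B3LYP-D3(BJ)/def2-SVP in the gas phase that comes to 19.4 kcal/mol. The blind forecast of 22.0 kcal/mol for the barrier in electronic energy above the minimum at the reactant end of the path at B3LYP-D3(BJ)/def2-SVP in the gas phase came out 2.6 kcal/mol too high.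

On the other side of the transition state, C6-C3 and C6-C1 again: at 76% of the stretch of the path in which the bonds change the electronic energy at B3LYP-D3(BJ)/def2-SVP in the gas phase is 9.3 kcal/mol above the minimum at the reactant end of the path, with C6-C3 at 1.65 Å (bond order 0.80), C6-C1 at 2.16 Å (0.12). At 76% of that stretch the path is not yet at its end: the energy there lies 11.5 kcal/mol above the minimum at the product end of the path. Overall the step has a reaction energy in electronic energy between the minima at the two ends of the path at B3LYP-D3(BJ)/def2-SVP in the gas phase that comes to -2.2 kcal/mol.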